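A blind forecast of this step had the structures, the bonds that change, the level, the medium and the question to go on; it had no number from the calculation. The structures were these: `c1(ccc(c(c1)O)C[C@:8](C(Cc1ccc(cc1)O)=C)([O:2][C:1](=[O:6])C)[CH2:9]O)OC>>c1cc(CC(/[C:8](Cc2c(O)cc(OC)cc2)=[CH:9]/O)=C)ccc1O.[C:1]([OH:6])(C)=[O:2]`. As drawn, the step is a loss of acetic acid from an acetate.

The drawing shows C8 bonded to O2 of the acetate, to C9, which bears a hydroxyl group, to a benzyl arm and to an alkene carbon. Three bonds appear on the list: O6-H9 forms, while C8-O2 and C9-H9 break. The products are an enol, with a double bond between C8 and C9, and acetic acid, in which C1-O2 has become a double bond and C1-O6 a single bond.

The forecaster pictured a concerted transition state in which the break of C8-O2 ran well ahead of the transfer of H9. It reasoned that C8 would acquire substantial cationic character and that the departing acetate would carry negative charge. The forecaster judged that C8 should benefit from being tertiary and allylic, since the substituted vinyl group could help delocalise positive charge. A penalty should come from the inductive pull of the hydroxyl on C9. A further penalty should come from weak contacts of the hydroxyl or the phenol with the ester group, and these would be partly lost. The forecaster concluded that the help and the penalties would roughly cancel, so that the barrier should sit close to that of a tertiary acetate in the gas phase. For the geometry, the forecaster expected C8-O2 to be greatly stretched, with ion-pair-like character. The C9-H9 bond should be only moderately stretched, with H9 somewhat closer to carbon or near the centre of its transfer to O6.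

As for the energies, barriers count from the minimum on the reactant side, as gas-phase electronic energy. OrbMol v2 (a neural network potential) yielded both geometries and energies. The potential was fitted to ωB97M-V with def2-TZVPD. Each electronic energy carries a correction from a small network taught on like steps at the potential's target DFT level.

For this step the calculation finds a 44.7 kcal/mol barrier. The blind guess of 40.0 kcal/mol for the barrier proved 4.7 kcal/mol too low. The overall balance of the step is a reaction energy of -3.7 kcal/mol between the two end minima, with the products together as one complex. One starting conformer lies behind the barrier.

Turning to the geometry of the transition state, Wiberg bond orders are those of GFN2-xTB. Within the acetate unit the computed structure shows C1-O6 with a bond order of 1.46 in the transition structure and O2-C1 with a bond order of 1.43. The two carbons of the enol appear as C8-C9 with a bond order of 1.30.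

For O6-H9 the computation shows O6-H9 of length 1.48 Å at the saddle point, set against an O6-H9 distance of 0.99 Å at the product end. The saddle point carries O6-H9 with a bond order of 0.24 at the saddle.

For C8-O2 the optimised geometry shows a C8-O2 length of 1.46 Å at the start of the path, beside C8-O2 measuring 2.25 Å at the saddle. The guess of 2.25 Å for C8-O2 came out right to the printed digit. The computed structure has C8-O2 with a bond order of 0.15.

The remaining bond appears as C9-H9 with a bond order of 0.56. Its geometry shows C9-H9 at 1.09 Å at the path's reactant end, beside a C9-H9 separation of 1.23 Å in the transition structure. The forecast of 1.27 Å for C9-H9 came out 0.04 Å too long. The electronic energies contain no zero-point energy, while a hydrogen moves in this step. The drawing leaves out a hydrogen bond from a hydroxyl hydrogen to O2, present at all three points. The drawing leaves out a hydrogen bond from the former H9 to a hydroxyl oxygen, present at the end.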